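Which bonds have to be made, and which have to give way, in `O=[C:6]=[C:2](Cl)Cl.CC(C)(c1ccoc1)[C:7]#[CH:9]>>CC(C)(c1ccoc1)[C:7]1=[CH:9][C:2](Cl)(Cl)[C:6]1=O`? Two bonds form, C2-C9 and C6-C7. C2 carries the two chlorine atoms, C6 carries the oxygen, C9 is the end of the triple bond with its hydrogen, and C7 bears the quaternary carbon with two methyl groups and the furan ring. Nothing is severed outright: C2-C6 drops to a single bond, and C7-C9, a triple bond on the left, stands as a double bond on the right. The new ring of the product has four members: C7, C9, C2 and C6. The step drawn here, read from left to right, is a [2+2] cycloaddition of a ketene with an alkyne to a cyclobutenone.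

A sceptic asks next where the structures come from. The saddle point and the minima on both sides were optimised at B3LYP-D3(BJ)/def2-SVP, and each other level is a single point on those geometries. What has to be known, then? How high is the barrier, how far does that number differ from level to level, and what happens to the reaction energy? Before any energy, the terms: what follows is electronic energy at B3LYP-D3(BJ)/def2-SVP in the gas phase, with each barrier counted from the separated molecules, wherever nothing else is named.

Take the shifts before the barriers, one single point at a time. The first stays with the same basis set. In electronic energy in the gas phase, the change from B3LYP-D3(BJ)/def2-SVP to B3LYP/def2-SVP//B3LYP-D3(BJ)/def2-SVP raises the barrier, counted from the separated molecules, by 11.0 kcal/mol. The second changes the basis set alone. In electronic energy in the gas phase, the change from B3LYP-D3(BJ)/def2-SVP to B3LYP-D3(BJ)/def2-TZVP//B3LYP-D3(BJ)/def2-SVP raises the barrier, counted from the separated molecules, by 4.7 kcal/mol. The third changes the functional and keeps the basis set. In electronic energy in the gas phase, the change from B3LYP-D3(BJ)/def2-SVP to PBE0-D3(BJ)/def2-SVP//B3LYP-D3(BJ)/def2-SVP lowers the barrier, counted from the separated molecules, by 2.7 kcal/mol. The fourth differs in functional and basis set at once. In electronic energy in the gas phase, the change from B3LYP-D3(BJ)/def2-SVP to ωB97X-D/def2-TZVP//B3LYP-D3(BJ)/def2-SVP raises the barrier, counted from the separated molecules, by 9.1 kcal/mol.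

Shifts alone leave the height open. What, then, is the barrier itself? Every shift above starts from a barrier of 8.8 kcal/mol at B3LYP-D3(BJ)/def2-SVP in the gas phase, in electronic energy, above the separated molecules. The first single point carries a barrier of 19.8 kcal/mol at B3LYP/def2-SVP//B3LYP-D3(BJ)/def2-SVP in the gas phase, in electronic energy, above the separated molecules. The second carries a barrier of 13.5 kcal/mol at B3LYP-D3(BJ)/def2-TZVP//B3LYP-D3(BJ)/def2-SVP in the gas phase, in electronic energy, above the separated molecules. The third carries a barrier of 6.1 kcal/mol at PBE0-D3(BJ)/def2-SVP//B3LYP-D3(BJ)/def2-SVP in the gas phase, in electronic energy, above the separated molecules. The fourth carries a barrier of 17.9 kcal/mol at ωB97X-D/def2-TZVP//B3LYP-D3(BJ)/def2-SVP in the gas phase, in electronic energy, above the separated molecules.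

What of the other end of the path, the product side? The starting entry is a -60.5 kcal/mol reaction energy at B3LYP-D3(BJ)/def2-SVP in the gas phase, in electronic energy, between the separate, relaxed molecules of the two sides. The first single point shows a -53.1 kcal/mol reaction energy at B3LYP/def2-SVP//B3LYP-D3(BJ)/def2-SVP in the gas phase, in electronic energy, between the separate, relaxed molecules of the two sides. The second shows a -53.0 kcal/mol reaction energy at B3LYP-D3(BJ)/def2-TZVP//B3LYP-D3(BJ)/def2-SVP in the gas phase, in electronic energy, between the separate, relaxed molecules of the two sides. The third shows a -69.6 kcal/mol reaction energy at PBE0-D3(BJ)/def2-SVP//B3LYP-D3(BJ)/def2-SVP in the gas phase, in electronic energy, between the separate, relaxed molecules of the two sides. The fourth shows a -57.9 kcal/mol reaction energy at ωB97X-D/def2-TZVP//B3LYP-D3(BJ)/def2-SVP in the gas phase, in electronic energy, between the separate, relaxed molecules of the two sides.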